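Here is the reaction as drawn, with the reacting atoms labelled: `CC(C)(C)[C@@H:4]([CH:3]=[CH2:1])[O:8][C:7](C(F)(F)F)=[NH:2]>>CC(C)(C)/[CH:4]=[CH:3]/[CH2:1][NH:2][C:7](C(F)(F)F)=[O:8]`. What sits on the reacting atoms? Start at C4 in the reactant. It carries a tert-butyl group, one hydrogen, the oxygen O8 and the vinyl carbon C3, and it is a stereocentre as drawn. Next to it stands C3, with one hydrogen, joined by a double bond to C1, a methylene end. On the other side of O8 you meet C7, which carries a trifluoromethyl group and is double-bonded to N2. And N2? It carries one hydrogen. The two atoms that are to meet, C1 and N2, thus bear only hydrogens beyond their neighbours in the chain.

As drawn, from left to right, this step is a [3,3]-sigmatropic rearrangement of an allylic imidate to an amide (the Overman type).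

What must happen to the bonds? Go through the product and compare it with the reactant, atom by atom. N2 now sits on C1, so the new bond N2-C1 forms. O8 no longer sits on C4, so the bond O8-C4 breaks. That makes one bond formed and one broken. The other four bonds of the chain only change their order. C7-O8 rises to a double bond, and N2-C7 drops to a single bond. At the carbon end, C4-C3 rises to a double bond, and C3-C1 drops to a single bond.

Where do the groups end up? The trifluoromethyl group stays on C7, which is now the carbon of an amide, with O8 as its carbonyl oxygen and N2 as its nitrogen, still with one hydrogen. The tert-butyl group stays on C4, which is now an alkene carbon with one hydrogen. The stereocentre at C4 is gone, and the new double bond is drawn trans. C1 is now a methylene group between C3 and N2.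

Which atoms take part? There are six: N2, C1, C3, C4, O8 and C7. At the saddle point these reacting atoms form a ring of six atoms, a chair.

Counted from the minimum at the reactant end of the path, the energies are electronic, at B3LYP-D3(BJ)/def2-SVP in the gas phase; how far a bond has come is measured by the share made of its change in Wiberg bond order from end to end of the path. 29.3 kcal/mol up to the saddle point, -18.1 kcal/mol from end to end of the path. The saddle point has N2-C1 at 2.27 Å (bond order 0.27) and O8-C4 at 2.05 Å (bond order 0.32). There the two forming and breaking bonds have come 45% of their way on the mean; in its class, 90 steps computed alike, the median is 45% and eight of ten lie between 43% and 48%: this step lies inside that span. Cut in two at their median reaction energy, -19.1 kcal/mol, these steps stand so: the more downhill half has its saddle points at a median of 45%, the other half at 46%: within a point of each other: in this class the two halves do not part; this step is of the less downhill half. Taken class by class, 87 classes computed alike: the classes' saddle points lie at a median of 27% in the third with the most downhill median reaction energies (-107.9 kcal/mol to -31.5 kcal/mol), 39% in the middle third, 51% in the third at the uphill end (-9.5 kcal/mol to +39.7 kcal/mol); this step's class, at -19.1 kcal/mol, belongs to the middle third; for related steps textbooks know this direction, the more downhill the earlier the saddle point, as the Hammond postulate. Over the steps of this step's class the bond in N2-C1's place is the further along at the saddle point in 0 of every 100, the one in O8-C4's place in 92; in 8 the two are level or no call can be made; in this step O8-C4 is the further along. In this step's class the bonds have come within 3 points of the class's median in eight of ten or more of the steps: so much to allow for on a next step of the class.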